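`C=[C:6]([OH:2])[CH:3](N)[C:9](=O)O`

Four bonds are at issue in this step, C9-O2, C3-C9, C6-O2 and C3-C6, and the reaction as drawn is `C=[C:6]([OH:2])[CH:3](N)[C:9](=O)O>>C=[C:6]=[CH:3]N.O=[C:9](O)[OH:2]`. In this step, as in every member of its class, a carbon-oxygen bond forms, a carbon-carbon bond breaks, a carbon-oxygen bond breaks and a carbon-carbon single bond becomes a double bond; the members are steps that start from one molecule, all from two public data sets and recomputed here. The class takes in which changing bonds share an atom and leaves out all else in a structure; in size the members go up to 10 non-hydrogen atoms. The reactant is one open-chain molecule, an amino acid with four carbons in its chain. C3 is its alpha carbon and carries the amino group, one hydrogen, the carboxyl carbon C9 and the enol carbon C6. C6 bears the hydroxyl oxygen O2 and a double bond to a terminal methylene carbon, while C9 bears a carbonyl oxygen and its own hydroxyl group. The hydroxyl group on C6 is the one that changes partners: the C6-O2 bond breaks, and O2 is bound to C9 through the new C9-O2 bond. C9 is lost from the chain as the C3-C9 bond breaks. At the saddle point C3, C6, O2 and C9 make up a ring of four atoms. The step delivers two molecules. One is an aminoallene, in which the C3-C6 bond rises to a double bond; C6 now bears two double bonds and no oxygen. The other is carbonic acid, with C9 bearing three oxygens, O2 among them. Counted from the minimum at the reactant end of the path: electronic energies, gas phase, geometries from B3LYP-D3(BJ)/def2-SVP throughout. At B3LYP-D3(BJ)/def2-SVP this step's barrier is 83.1 kcal/mol, at ωB97M-V/def2-TZVP 84.0 kcal/mol: a move by +0.9 kcal/mol. For that change the class's median is +3.6 kcal/mol over 343 steps computed alike; eight of ten lie between +0.9 kcal/mol and +6.6 kcal/mol; this step lies at the lower edge of that span. With the median of the class added, the barrier at B3LYP-D3(BJ)/def2-SVP met the one at ωB97M-V/def2-TZVP within 3.0 kcal/mol in eight of ten or more of the counted steps; the same sum and allowance serve for a next step computed alike. This step's own barriers, 83.1 kcal/mol at B3LYP-D3(BJ)/def2-SVP and 84.0 kcal/mol at ωB97M-V/def2-TZVP, differ by 0.9 kcal/mol; once the median is added the distance is 2.7 kcal/mol (the sum: 86.7 kcal/mol): within the allowance; for this one step adding the median widens the miss. This step is one of the 343 steps counted.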